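How high is the barrier of the step `COc1ccc(/[N:5]=[CH:2]/[C:7](C(F)(F)F)=[N+:9]=[N-:1])cc1>>COc1ccc(-[n:5]2[cH:2][c:7](C(F)(F)F)[n:9][n:1]2)cc1`, and what becomes of that number when the energy is taken at other levels on the structures of the saddle point and the two minima?

The one bond to be made is N5-N1, and no bond is drawn as breaking. Reading along the reactant, N5 carries the para-methoxyphenyl group and is doubly bonded to C2, which bears a hydrogen and is singly bonded to C7. C7 holds the trifluoromethyl group and is doubly bonded to N9, and N9 is doubly bonded to the terminal N1. The formal charges sit on the diazo group: plus on N9, minus on N1. That makes a chain of five atoms with N5 and N1 at its two ends, so joining them gives a five-membered ring. In the drawn product the formal charges are gone, N5-C2 and C7-N9 drop to single bonds and C2-C7 rises to a double bond. The aryl group stays on N5 and the trifluoromethyl group on C7. The step drawn here, read from left to right, is a ring closure of an alpha-diazoimine to a 1,2,3-triazole.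

The saddle point and the minima on both sides were optimised at B3LYP-D3(BJ)/def2-SVP, and every other level here is a single point on those structures. Three questions stay open. What does each of the other levels do to the barrier, how high is the barrier at each level, and what is the reaction energy at each? For the energies that now enter, unless something else is named, barriers are counted from the minimum at the reactant end of the path and given in electronic energy, in the gas phase, at B3LYP-D3(BJ)/def2-SVP.

Begin with the shifts, one at a time. In electronic energy in the gas phase, the change from B3LYP-D3(BJ)/def2-SVP to B3LYP/6-31G(d)//B3LYP-D3(BJ)/def2-SVP moves the barrier, counted from the minimum at the reactant end of the path, by 0.4 kcal/mol: the two values count as about the same. What does the dispersion term amount to in the barrier? At B3LYP-D3(BJ)/def2-SVP, in electronic energy, the D3(BJ) dispersion term moves the barrier, counted from the minimum at the reactant end of the path, by 0.5 kcal/mol: the two values count as about the same. One more shift remains. In electronic energy in the gas phase, the change from B3LYP-D3(BJ)/def2-SVP to PBE0-D3(BJ)/def2-SVP//B3LYP-D3(BJ)/def2-SVP moves the barrier, counted from the minimum at the reactant end of the path, by 0.4 kcal/mol: the two values count as about the same.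

Now the barriers themselves. The saddle point stands, in the calculation, at a barrier of 5.7 kcal/mol at B3LYP-D3(BJ)/def2-SVP in the gas phase, in electronic energy, above the minimum at the reactant end of the path. The first of the single points yields a barrier of 6.1 kcal/mol at B3LYP/6-31G(d)//B3LYP-D3(BJ)/def2-SVP in the gas phase, in electronic energy, above the minimum at the reactant end of the path. Next in the same order stands a barrier of 6.2 kcal/mol at B3LYP/def2-SVP//B3LYP-D3(BJ)/def2-SVP in the gas phase, in electronic energy, above the minimum at the reactant end of the path. The series closes with a barrier of 6.1 kcal/mol at PBE0-D3(BJ)/def2-SVP//B3LYP-D3(BJ)/def2-SVP in the gas phase, in electronic energy, above the minimum at the reactant end of the path.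

That leaves the two ends of the path, the reactant and the triazole, in the same order of levels. Opening the series again, the calculation reports a reaction energy of -20.6 kcal/mol at B3LYP-D3(BJ)/def2-SVP in the gas phase, in electronic energy, between the minima at the two ends of the path. The first single point carries a reaction energy of -20.6 kcal/mol at B3LYP/6-31G(d)//B3LYP-D3(BJ)/def2-SVP in the gas phase, in electronic energy, between the minima at the two ends of the path. The second has a reaction energy of -19.8 kcal/mol at B3LYP/def2-SVP//B3LYP-D3(BJ)/def2-SVP in the gas phase, in electronic energy, between the minima at the two ends of the path. The third comes out with a reaction energy of -26.4 kcal/mol at PBE0-D3(BJ)/def2-SVP//B3LYP-D3(BJ)/def2-SVP in the gas phase, in electronic energy, between the minima at the two ends of the path.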